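Question: for the step `[H]/N=[CH:7]/[C:4](=[CH:5]\C(=C)C)[NH2:1]>>[H]/N=[CH:7]/[CH:5](C(=C)C)[C-:4]=[NH2+:1]`, which bonds change between the labelled atoms, and how does the correction to its barrier stand among steps of its sort?

Sorted by what happens to the bonds, this step stands with steps that start from one molecule, from a public data set, recomputed at one level, in which likewise a carbon-carbon bond forms, a carbon-carbon bond breaks, a carbon-nitrogen single bond becomes a double bond and a carbon-carbon double bond becomes a single bond. In the steps of one class the same bonds change and the same ones share an atom; the members have at most 10 non-hydrogen atoms.

The bond to be made is C5-C7 and the bond to be broken is C4-C7. In the same step, C4-N1 rises to a double bond and C4-C5 drops to a single bond. The reactant is an open chain with no ring and no formal charges. C4 carries the amino group, whose nitrogen is N1, and it is joined to C5 by a double bond and to C7 by a single bond. C7 is the carbon of an imine group: it bears one hydrogen and a double bond to a nitrogen that has a hydrogen of its own. C5 bears one hydrogen and a further carbon, which holds a methyl group and a double bond to a methylene end. The product is again an open chain, and what is new in it is the C5-C7 bond: C5 has four single-bonded neighbours, namely its hydrogen, C4, the imine carbon C7 and the carbon with the methyl group. C4 has two neighbours, C5 and N1, and carries a formal negative charge, while N1, with its two hydrogens, carries a formal positive charge. At the saddle point C4, C5 and C7 form a three-membered ring, and N1 lies outside it.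

The two barriers are taken from the minimum at the reactant end of the path; one level serves throughout, B3LYP-D3(BJ)/def2-SVP, for geometries and harmonic frequencies too; free energies are for an ideal gas at 1 atm, 298.15 K; in this class one molecule passes through the saddle point. Zero-point energy, thermal enthalpy and entropy all change on the way up; the first two changes, and minus the temperature times the third, make the electronic barrier a free energy of activation. The electronic barrier of this step, 61.5 kcal/mol, becomes 60.8 kcal/mol in free energy: the correction amounts to -0.7 kcal/mol. Counted over 110 of the class's steps, the correction has a median of -1.6 kcal/mol; the middle four fifths reach from -2.5 kcal/mol to -0.8 kcal/mol; the step told here lies over that range. A margin of 0.9 kcal/mol around the electronic barrier less 1.6 kcal/mol took in at least four in five of these steps: keep it for a further step. Here: 61.5 kcal/mol less 1.6 kcal/mol leaves 59.9 kcal/mol, against 60.8 kcal/mol computed: 0.9 kcal/mol apart, inside the margin; the margin is the longer of that range's two sides from the median, so a step beyond the end nearer the median can still lie inside it.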